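`CC[C:1]#[N+:6][O-:9].O=C1C=C(F)C(=O)[CH:8]=[CH:7]1`

The atoms at which the bonds change are C1, N6 and O9 of the first molecule and C8 and C7 of the second, and at the transition state they close a ring of five atoms. The first molecule is `CC[C:1]#[N+:6][O-:9]`. In it an ethyl group sits on C1, C1 is drawn with a triple bond to N6, N6 carries a formal positive charge, and O9 carries a formal negative one. The second molecule is `O=C1C=C(F)C(=O)[CH:8]=[CH:7]1`, a six-membered carbon ring with two carbonyl groups and two double bonds. One of these double bonds bears a fluorine atom. The other is C7-C8, with a hydrogen atom on each carbon.

What has to happen to reach `CC[C:1]1=[N:6][O:9][C@H:8]2C(=O)C(F)=CC(=O)[C@@H:7]12`? C1-C7 forms and O9-C8 forms. C1-N6 drops to a double bond, and C7-C8 drops to a single bond. The new ring shares the edge C7-C8 with the old one, and the double bond that bears the fluorine atom stays as drawn.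

Several things are open. Does the path pass through an intermediate? Where on the path does the transition state lie? How long are the two new bonds there? How high is the barrier?

Two conventions come ahead of the numbers. On energies, unless something else is named, an energy here is an electronic energy at B3LYP-D3(BJ)/def2-SVP in the gas phase, and a barrier is counted from the complex of the two partners. On the electronic quantities, the charges are IAO charges and the bond orders are of Wiberg's kind, in the IAO basis.

Is there a stop between the two ends? In the calculation the path runs in one stage.

Where is the top of the climb, and how do C1 and C7, and O9 and C8, stand there? The optimised path has this point: 40% into the stretch of the path in which the bonds change, the electronic energy at B3LYP-D3(BJ)/def2-SVP in the gas phase stands at 13.4 kcal/mol above the complex of the two partners; C1-C7 is 2.12 Å long (bond order 0.34), O9-C8 is 2.24 Å long (0.25). As for its position, judged by how far the bond changes have come, the transition state is early.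

How high is the barrier, then? Along the path itself the computed structures give a barrier in electronic energy above the complex of the two partners at B3LYP-D3(BJ)/def2-SVP in the gas phase that comes to 13.4 kcal/mol. With the energy taken again on the same geometries, the result is a barrier in electronic energy above the complex of the two partners at ωB97M-V/def2-TZVP//B3LYP-D3(BJ)/def2-SVP in the gas phase that comes to 15.6 kcal/mol.

At what point of the path does each new bond reach the middle of its change? For the carbon-carbon bond, C1-C7 reaches half of its change at 50% of the stretch of the path in which the bonds change. For the carbon-oxygen bond, O9-C8 reaches half of its change at 61% of that stretch.

What remains to look at is the product end, where the lengths of the two new bonds and the energy of the closed bicycle can be read. There, 100% into the stretch of the path in which the bonds change, the electronic energy at B3LYP-D3(BJ)/def2-SVP in the gas phase stands at 18.7 kcal/mol below the complex of the two partners; C1-C7 is 1.56 Å long (bond order 0.93), O9-C8 is 1.58 Å long (0.84).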